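`COC[C:2]#[C:4][CH2:7][B:6]1OCCO1.C[CH:9]=[O:1]`

When people quote "the barrier" for this step, which number do they mean?

Start with the ring of six atoms in which the bonds change: C2, C4, C7, B6, O1 and C9, taken from the two molecules on the left of this reaction: `COC[C:2]#[C:4][CH2:7][B:6]1OCCO1.C[CH:9]=[O:1]>>COC[C:2](=[C:4]=[CH2:7])[C@H:9](C)[O:1][B:6]1OCCO1`. The step drawn here, read from left to right, is a propargylboration of an aldehyde, in which the far end of the triple bond takes the carbonyl carbon over a ring of six. Walk round the ring on the drawing. C2-C9 is a new bond and B6-O1 is a new bond, while C7-B6 breaks. C4-C7 rises to a double bond, and O1-C9 drops to a single bond. C2-C4 is triple on the left and double on the right.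

All of this passes through one saddle point, and your question concerns its height. Two things stay open. What kind of energy is being quoted? And from which starting point is it counted?

We need a convention to begin with. As our home base, the level is ωB97M-V/def2-TZVP//B3LYP-D3(BJ)/def2-SVP in the gas phase, the energies are given in electronic energy and a barrier is counted from the separated molecules, unless something else is named. Under that convention the calculation finds a barrier of 5.1 kcal/mol above the separated molecules, in electronic energy at ωB97M-V/def2-TZVP//B3LYP-D3(BJ)/def2-SVP in the gas phase. That bare figure is our starting place, and we can now go through the other kinds of energy one at a time.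

Zero-point energy is the vibrational energy that a molecule keeps even in its lowest state. With it included, the computed step shows a barrier of 7.1 kcal/mol above the separated molecules, in electronic energy with zero-point energy at ωB97M-V/def2-TZVP//B3LYP-D3(BJ)/def2-SVP in the gas phase. Enthalpy is the next kind, and here the calculation has a barrier of 5.7 kcal/mol above the separated molecules, in enthalpy at ωB97M-V/def2-TZVP//B3LYP-D3(BJ)/def2-SVP in the gas phase. Free energy comes after that, and it brings a barrier of 22.6 kcal/mol above the separated molecules, in free energy (harmonic, 1 atm) at ωB97M-V/def2-TZVP//B3LYP-D3(BJ)/def2-SVP in the gas phase. The low modes are the next thing to vary, with a barrier of 21.7 kcal/mol above the separated molecules, in free energy (low modes after Grimme, 1 atm) at ωB97M-V/def2-TZVP//B3LYP-D3(BJ)/def2-SVP in the gas phase. The standard state comes last. The harmonic treatment there gives a barrier of 20.7 kcal/mol above the separated molecules, in free energy (harmonic, 1 M) at ωB97M-V/def2-TZVP//B3LYP-D3(BJ)/def2-SVP in the gas phase. The Grimme treatment of the low modes gives a barrier of 19.8 kcal/mol above the separated molecules, in free energy (low modes after Grimme, 1 M) at ωB97M-V/def2-TZVP//B3LYP-D3(BJ)/def2-SVP in the gas phase. All of these describe one and the same saddle point.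

Now your second question: where does the count begin? Taking the other zero, the calculation reaches a barrier of 14.1 kcal/mol above the complex of the two partners, in electronic energy at ωB97M-V/def2-TZVP//B3LYP-D3(BJ)/def2-SVP in the gas phase. The same zero gives a barrier of 17.6 kcal/mol above the complex of the two partners, in free energy (harmonic, 1 M) at ωB97M-V/def2-TZVP//B3LYP-D3(BJ)/def2-SVP in the gas phase. How far apart do the two zeros lie? Counted from the complex of the two partners the barrier in electronic energy at B3LYP-D3(BJ)/def2-SVP in the gas phase is 12.8 kcal/mol higher than counted from the separated molecules. One caution: in a basis of this size each partner borrows the other's basis functions once the two are close, which lowers the complex and the transition state by a few kcal/mol against the separated molecules (basis-set superposition).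

Where does the step lead once the saddle point is passed? The step has a reaction energy of -32.1 kcal/mol between the minima at the two ends of the path, in electronic energy at ωB97M-V/def2-TZVP//B3LYP-D3(BJ)/def2-SVP in the gas phase. The same path shows a reaction energy of -32.4 kcal/mol between the minima at the two ends of the path, in electronic energy at B3LYP-D3(BJ)/def2-SVP in the gas phase.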